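Take the reacting atoms as drawn, and the groups on them: `C[N+:2](=[CH2:4])[C-:9](C(F)(F)F)[C:1](C1OCCO1)=[O:6]>>C[N:2]1[CH2:4][O:6][C:1](C2OCCO2)=[C:9]1C(F)(F)F`. As drawn, from left to right, this step is a ring closure of an acyl azomethine ylide to a 4-oxazoline. What sits where on the left-hand side? You find N2 carrying a methyl group, a double bond to C4 and a single bond to C9, and it bears the formal plus charge. C4 is a methylene end, with two hydrogens as its substituents. C9 bears the formal minus charge, and its partners beyond N2 are the trifluoromethyl group and C1. And C1? It is a carbonyl carbon, double-bonded to O6, and its remaining substituent is a ring. That ring is saturated and five-membered, with two oxygens and three carbons, and it is attached through the carbon lying between the two oxygens.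

What do you find on the right-hand side? The product is a neutral five-membered ring of one nitrogen, one oxygen and three carbons, with one carbon-carbon double bond in it. Which bond is new? C4-O6 forms, and that link closes the ring. Is any bond gone? No pair of atoms comes apart. N2-C4 drops to a single bond, C1-O6 drops to a single bond, and C9-C1 rises to a double bond. What stands at the reacting atoms now? O6 has two single bonds, to C1 and C4, and the methylene carbon C4 stands between N2 and O6. N2 and C9 carry no formal charge. The trifluoromethyl group sits on C9, at one end of the carbon-carbon double bond, and the ring with the two oxygens sits on C1, at the other end.

The geometries come from B3LYP-D3(BJ)/def2-SVP and stay the same at both levels; reaction energies are differences between the reactant and the product, each at its lowest located minimum; the comparison is of electronic energies in the gas phase. This step's reaction energy reads -10.4 kcal/mol at B3LYP/def2-SVP and -9.5 kcal/mol at B3LYP-D3(BJ)/def2-SVP; the shift is +0.9 kcal/mol. Among the 55 steps counted for this class, the median shift is +1.0 kcal/mol, with eight of ten between +0.4 kcal/mol and +1.7 kcal/mol; this step, one of those counted, lies inside that span. As to a further step of the class, its reaction energy at B3LYP/def2-SVP plus 1.0 kcal/mol stands for the one at B3LYP-D3(BJ)/def2-SVP, allowing 0.7 kcal/mol, that span's farthest reach from its median; the margin tells how well the one level can stand in for the other in this class, not how accurate either is; 0.7 kcal/mol of margin on a median of 1.0 kcal/mol is more than half: what carries to a further step is the direction of the shift more than its size. This step by the rule: -10.4 kcal/mol plus 1.0 kcal/mol comes to -9.4 kcal/mol; the value computed at B3LYP-D3(BJ)/def2-SVP is -9.5 kcal/mol, 0.1 kcal/mol away, inside the margin; the rule aside, 0.9 kcal/mol separates the value at B3LYP/def2-SVP from the value at B3LYP-D3(BJ)/def2-SVP.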